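What happens to the ring in `CCOC(=O)c1ccc([N:4]2[CH2:6][C:8]2(C#N)C#N)cc1>>CCOC(=O)c1ccc([N+:4](=[CH2:6])[C-:8](C#N)C#N)cc1`, and what barrier do I allow for a step like it?

No bond has to be made between unbonded atoms: C8-C6 is the one to break, and N4-C6 rises to a double bond. The step drawn here, read from left to right, is a ring opening of an aziridine to an azomethine ylide.

Let us read the reactant atom by atom. Its three-membered ring consists of N4, C6 and C8. N4 is the ring nitrogen, and it has three bonds: to C6, to C8 and to a benzene ring outside the three-membered ring. C6 is a ring carbon that carries two hydrogens. C8 is the other ring carbon, and its four bonds go to N4, to C6 and to two cyano groups. The benzene ring has two substituents, N4 and an ethyl ester group, and they stand para to each other. Neither the ester group, nor the benzene ring, nor the cyano groups change a bond in the step as drawn.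

Reactant and product are isomers, and the step starts from one molecule and ends with one molecule. What is new in the product is an open chain of C6, N4 and C8 with a double bond N4-C6. N4 now bears a formal positive charge, C8 bears a formal negative charge beside its two cyano groups, and C6 is a terminal methylene. The two formal charges stand on neighbouring atoms, and the molecule as a whole is neutral.

The geometries come from B3LYP-D3(BJ)/def2-SVP; the barriers, electronic energies in the gas phase, count from the reactant at its lowest located minimum. This step's barrier is 24.6 kcal/mol at B3LYP-D3(BJ)/def2-SVP and 32.8 kcal/mol at ωB97M-V/def2-TZVP: it moves by +8.2 kcal/mol. The 57 steps of its class computed alike show +8.1 kcal/mol in the median for that change, eight of ten between +7.3 kcal/mol and +8.3 kcal/mol: this step lies inside that span. What to allow for on a next step of this class computed alike: 0.8 kcal/mol around the barrier at B3LYP-D3(BJ)/def2-SVP with the class's median added, as in eight of ten or more of these steps. This step's own sum, 32.7 kcal/mol, misses its barrier at ωB97M-V/def2-TZVP by 0.1 kcal/mol: within the allowance.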